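`C[C:5](C)=[O+:3][O-:6].Fc1cccc(C[OH:4])c1`

Two methyl groups sit on the carbon C5 of the first reactant, and a methylene group carrying a fluorophenyl ring sits on the oxygen O4 of the second, with the fluorine meta to that methylene: `C[C:5](C)=[O+:3][O-:6].Fc1cccc(C[OH:4])c1>>C[C:5](C)([O:3][OH:6])[O:4]Cc1cccc(F)c1`.

The step drawn here, read from left to right, is an addition of the O-H bond of a single water or alcohol molecule across a carbonyl oxide, computed in the gas phase.

The carbonyl oxide is acetone oxide, a chain of C5, O3 and O6 in which the drawing places a formal positive charge on O3 and a formal negative charge on O6. The alcohol is a benzyl alcohol, and H4 is its hydroxy hydrogen. The product is a single neutral molecule, a hydroperoxide in which C5 carries both the peroxy oxygen O3 and the ether oxygen O4. Two bonds are new on the product side: C5-O4, which joins the alcohol oxygen to the carbon of the carbonyl oxide, and O6-H4, which places the hydrogen on the terminal oxygen of the chain. One bond is gone: O4-H4 breaks. C5-O3, drawn double on the left, drops to a single bond on the right, and neither O3 nor O6 bears a formal charge there.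

Geometries, harmonic frequencies and energies are all computed at B3LYP-D3(BJ)/def2-SVP in the gas phase; the class is one in which two molecules become one; a reaction energy here is the product side's energy less the reactant side's, taken between the separate, relaxed molecules of the two sides; free energies are for ideal gases at 298.15 K, each species at 1 atm. For this step the calculation gives a reaction energy of -44.0 kcal/mol in electronic energy and of -28.6 kcal/mol in free energy: its correction is +15.4 kcal/mol. The entropy term alone comes to +13.0 kcal/mol: the product is one molecule where two moved and turned freely, and that motion is now vibration; zero-point energy and thermal enthalpy make up the other +2.4 kcal/mol of the correction. Across all classes, over 22,021 computed steps in which two molecules become one (none larger than 28 non-hydrogen atoms), +18.1 kcal/mol is the median correction, and from +16.1 kcal/mol to +19.7 kcal/mol lie four in five; where no class is known, add 18.1 kcal/mol to the electronic reaction energy and keep a margin of 2.0 kcal/mol. The margin is too narrow for some kinds of joining, though, whose correction is only about 15 kcal/mol. Within the class, over 95 counted steps, the correction has its median at +15.4 kcal/mol; +13.6 kcal/mol to +16.6 kcal/mol holds four of five; this step's own correction lies inside that range. To estimate the reaction energy in free energy of a further step of this class, add 15.4 kcal/mol to its electronic reaction energy and allow 1.8 kcal/mol, that range's farthest reach from its median; such a margin covers the correction alone and says nothing of how accurate either reaction energy is. For this step the count of molecules alone leads to -25.9 kcal/mol, the calculation to -28.6 kcal/mol: a gap of 2.7 kcal/mol, outside the count's margin of 2.0 kcal/mol. With the class's median, -44.0 kcal/mol plus 15.4 kcal/mol, the estimate for this step, -28.6 kcal/mol, meets the computed value to the tenth; the nearer estimate is the class's.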